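The case is drawn as `C[Si](C)(C)[N:9]=[N+:6]=[N-:7].C[C:1](C)=[CH2:8]>>C[Si](C)(C)[N:9]1[N:6]=[N:7][C:1](C)(C)[CH2:8]1`. Which nitrogen of the azide group changes its charge most on the way to the transition state?

One partner is an azide whose chain of three nitrogens hangs on a trimethylsilyl group; the other is an alkene with two methyl groups on one carbon and a methylene end. Two bonds form, N9-C8 and N7-C1, and a ring of five atoms closes in `C[Si](C)(C)[N:9]1[N:6]=[N:7][C:1](C)(C)[CH2:8]1`. In the calculation at the reactant end of the path the two partners lie side by side in one complex.

In e, and in the order reactant end of the path, transition state, product end, the labelled atoms bear these IAO charges, at B3LYP-D3(BJ)/def2-SVP: N9 -0.53, -0.44, -0.37; N6 0.34, 0.19, -0.03; N7 -0.24, -0.21, -0.22; C8 -0.33, -0.25, -0.17; C1 0.05, 0.03, 0.12. N6 is the middle nitrogen of the azide chain, drawn with a formal positive charge between N9 and N7, and it binds to neither alkene carbon in the product; among the labelled atoms N6 has become more negative by 0.15 e on the way to the transition state, more than any other.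

Once more in the order reactant end of the path, transition state, product end, the bonds that change have these Wiberg orders (IAO basis, at B3LYP-D3(BJ)/def2-SVP): N9-C8 0.00, 0.37, 0.98; N7-C1 0.00, 0.36, 0.95; N9-N6 1.58, 1.45, 1.17; C8-C1 1.90, 1.50, 0.97; N6-N7 2.27, 2.05, 1.80. N7-C1 joins the terminal nitrogen of the azide to the alkene carbon that bears the two methyl groups. The transition state has a single imaginary frequency of 426i cm-1; of the stretching of the two forming bonds in that mode N7-C1 makes up the largest share, 56%. N6 is a ring atom at which two of the changing bonds end, one on the side of the silylated nitrogen and one on the side of the terminal nitrogen. Added up over the changing bonds that end at one atom, the Wiberg orders at the reactant end of the path, at the transition state and at the product end come to: N6 (N9-N6 and N6-N7): 3.85, 3.50, 2.97, at the transition state neither lowest nor highest by as much as 0.10.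

For the closure of the five-membered ring from the silyl azide and the alkene, the computed saddle point corresponds to a barrier of 24.8 kcal/mol in electronic energy above the separated molecules at ωB97M-V/def2-TZVP//B3LYP-D3(BJ)/def2-SVP in the gas phase.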